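Which bonds have to be made, and which broken, in `FC(F)[C:10]([CH:4]=[C:9]=[O:5])=[O:7].CO[C:3]#[CH:8]>>CO[c:3]1[o:7][c:10](C(F)F)[cH:4][c:9](=[O:5])[cH:8]1`?

The step drawn here, read from left to right, is a [4+2] cycloaddition of an alpha-oxoketene with an alkyne to a 4H-pyran-4-one.

Which bonds are new on the product side? There are two: O7-C3 joins an oxygen of one molecule to a carbon of the other, and C9-C8 joins a carbon of each. Both are single bonds as drawn.

Which bonds are gone? No pair of atoms bonded on the left is separated on the right. What is lost is multiple bonding. O7-C10, the ketone's carbon-oxygen double bond, drops to a single bond. C4-C9, the carbon-carbon double bond of the ketene, drops to a single bond. C3-C8, the triple bond of the alkyne, becomes a double bond. C10-C4, single on the left, rises to a double bond.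

Which molecules stand on the left? There are two. The ketene `[O:5]=[C:9]=[CH:4][C:10](=[O:7])C(F)F` has C9 as its central ketene carbon and O7 as the oxygen of its ketone group; C10, which bears O7, carries a difluoromethyl group. The alkyne `[CH:8]#[C:3]OC` is terminal: a methoxy group stands on C3 and a hydrogen on C8.

What stands on the right? There is one molecule, `CO[c:3]1[cH:8][c:9](=[O:5])[cH:4][c:10](C(F)F)[o:7]1`, built around a six-membered ring. O7 is its ring oxygen, and O5 is the carbonyl oxygen on C9.

Energies, geometries and harmonic frequencies alike come from B3LYP-D3(BJ)/def2-SVP, gas phase; the two reaction energies told here are taken between the separate, relaxed molecules of the two sides, as the product side's energy less the reactant side's; throughout this class two molecules become one. This step's reaction energy is -73.5 kcal/mol in electronic energy and -68.1 kcal/mol with zero-point energy: a correction of +5.4 kcal/mol. Zero-point energy is what vibrations hold even at absolute zero; two molecules end as one, so free motion has turned into further vibrations, and the product side holds more zero-point energy. Over 22,029 computed steps of every class in which two molecules become one (up to 28 non-hydrogen atoms), the corrections have their median at +4.5 kcal/mol; +3.4 kcal/mol to +5.6 kcal/mol holds four in five; for a step whose class is not counted, that gives: electronic reaction energy plus 4.5 kcal/mol, margin 1.1 kcal/mol. That margin comes from the classes counted, most of them cycloadditions, and holds less often outside them. In this one class 277 steps are counted: median correction +5.6 kcal/mol, four fifths of them between +5.1 kcal/mol and +6.2 kcal/mol; the step told here stands inside that range. With the class known, add 5.6 kcal/mol to a further step's electronic reaction energy to get the one with zero-point energy, with a margin of 0.6 kcal/mol, that range's farthest reach from its median; the two margins come from how far the corrections scatter; the error of the level itself is in neither. On this step the coarser rule gives -69.0 kcal/mol against -68.1 kcal/mol computed: 0.9 kcal/mol apart, inside the coarser rule's margin of 1.1 kcal/mol. With the class's median instead, -73.5 kcal/mol plus 5.6 kcal/mol makes -67.9 kcal/mol, 0.2 kcal/mol away from the computed -68.1 kcal/mol, inside the class's margin of 0.6 kcal/mol; the nearer estimate is the class's.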